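The question: for the step `CC(=O)[N-:7]/[N+:9](C)=[N:2]/C.c1coc([C:6]#[CH:4])c1>>CC(=O)[N:7]1[N:9](C)[N:2](C)[CH:4]=[C:6]1c1ccco1`, how long are the forming bonds at the transition state, what does that transition state look like, and how high is the barrier?

The forecaster pictured a chain of three nitrogens with its negative end at the acetylated N7, its positive centre at the methylated N9 and a methylated imine nitrogen, N2, at the other end. As drawn, from left to right, this step is a 1,3-dipolar cycloaddition of an azimine to an alkyne. Partner A is `C/[N:2]=[N+:9](\C)[N-:7]C(C)=O`, which bears N2, N7 and N9, and partner B is `[CH:4]#[C:6]c1ccco1`, which bears C4 and C6.

The structures show the following. N7 bears the acetyl group, while N9 and N2 each bear a methyl group. C4 is the terminal alkyne carbon and carries a hydrogen, and C6 carries the furan ring. Two bonds form, N2-C4 and N7-C6, and the atoms N2, N9, N7, C6 and C4 end as one ring of five atoms. In the drawn product C4-C6 is a double bond and N2-N9 a single bond.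

The forecaster reasoned that the acetyl group would spread the negative charge of N7 into its carbonyl. It reasoned that N7 would therefore be a softer and less nucleophilic end than its formal charge alone would make it. The forecaster assumed that C6 would be the encumbered carbon because of its furan ring. It expected C4 to bond to N2 first. It expected the pairing of N7 with C6 to trail. The forecaster concluded that the N2-C4 distance should be noticeably shorter than the N7-C6 distance at the transition state.

The barrier was approached from the frontier orbitals. The forecaster argued that azimines should be reactive dipoles because the nitrogen chain has a small gap between those orbitals. It expected the conjugated alkyne to be a moderately activated partner. The forecaster inferred that both features should keep the barrier above the complex of the two partners down. It pictured both new bonds as still long and the alkyne as only slightly bent at the saddle point. The forecaster concluded that the transition state would be central, neither clearly early nor late.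

Now the calculation, starting with the course of the path. The path runs in one stage. The saddle point carries a single imaginary frequency of 344i cm-1. Of the stretching of the two forming bonds in the imaginary mode, N2-C4 makes up 66%, and of the stretching of the two forming bonds in the imaginary mode, N7-C6 makes up 34%.

Next the geometry of the saddle point. The optimised structure has an N2-C4 distance of 2.02 Å at the transition state. The forecast of 2.22 Å for N2-C4 came out 0.20 Å too long. The other new bond comes with an N7-C6 distance of 2.37 Å. The forecast of 2.40 Å for N7-C6 came out 0.03 Å too long, which counts as a hit. The same two bonds then appear with an N2-C4 distance of 1.41 Å at the product end of the path and an N7-C6 distance of 1.43 Å.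

Distances describe the atoms, and the electrons come next. The bond orders are of Wiberg's kind, in the IAO basis and the charges are IAO charges, at B3LYP-D3(BJ)/def2-SVP. The computed structure has N2-C4 with a bond order of 0.39 at the transition state and N7-C6 with a bond order of 0.22. The remaining bonds of the reacting atoms appear as N2-N9 with a bond order of 1.33, C4-C6 with a bond order of 2.40 and N9-N7 with a bond order of 1.28. Partner A has given up 0.06 e of charge at the transition state, and partner B has taken up 0.06 e of charge at the transition state. N2-C4 has made 36% of its change in bond order at the transition state, and N7-C6 has made 21% of its change in bond order. On average the two forming bonds stand at 29% of their change in bond order, with a synchronicity of 0.75 at the transition state. The blind forecast that the transition state would be central does not hold: the saddle point is early.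

The energy remains to be answered. Barriers are counted from the complex of the two partners; unless something else is named they are given in electronic energy, in the gas phase, at M06-2X/def2-TZVP//B3LYP-D3(BJ)/def2-SVP. Reaching the saddle point has a price for each molecule. The electronic distortion energy of partner B at B3LYP-D3(BJ)/def2-SVP in the gas phase, 10.2 kcal/mol, is larger than that of partner A, 8.0 kcal/mol. Set against that cost stands an electronic interaction energy of -13.4 kcal/mol between the two distorted partners at the transition state at B3LYP-D3(BJ)/def2-SVP in the gas phase. The surrounding medium is the next point. Going from the gas phase to the SMD (solvation model based on density) continuum model of toluene at B3LYP-D3(BJ)/def2-SVP, in electronic energy, moves the barrier, counted from the separated molecules, by 0.4 kcal/mol, which counts as about the same. Going from the gas phase to the SMD (solvation model based on density) continuum model of acetonitrile at B3LYP-D3(BJ)/def2-SVP, in electronic energy, raises the barrier, counted from the separated molecules, by 1.9 kcal/mol. For the step as a whole, the calculation finds a -50.6 kcal/mol reaction energy in electronic energy between the minima at the two ends of the path at M06-2X/def2-TZVP//B3LYP-D3(BJ)/def2-SVP in the gas phase. The height of the saddle point closes the answer. The barrier in electronic energy above the complex of the two partners in the gas phase, always with the saddle point and the minima on both sides as optimised at B3LYP-D3(BJ)/def2-SVP, comes to 17.8 kcal/mol at B3LYP-D3(BJ)/def2-SVP, 18.7 kcal/mol at B3LYP-D3(BJ)/def2-TZVP, 19.7 kcal/mol at ωB97M-V/def2-TZVP, 20.0 kcal/mol at ωB97X-D/def2-SVP and 20.0 kcal/mol at M06-2X/def2-TZVP. The blind forecast of 16.0 kcal/mol for the barrier in electronic energy above the complex of the two partners at M06-2X/def2-TZVP//B3LYP-D3(BJ)/def2-SVP in the gas phase came out 4.0 kcal/mol too low.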